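I have one step in front of me: `N#Cc1ccc([N:7]=[N+:1]=[N-:4])cc1.NC(=O)[CH:8]=[CH2:3]>>N#Cc1ccc([N:7]2[N:1]=[N:4][CH2:3][C@@H:8]2C(N)=O)cc1`. The forecaster thought that the amide group would lower the alkene orbitals. The forecaster reasoned that the azide's highest occupied orbital would then do the main work against the alkene's lowest unoccupied orbital. The step drawn here, read from left to right, is a 1,3-dipolar cycloaddition of an azide to an alkene. Partner A is `N#Cc1ccc([N:7]=[N+:1]=[N-:4])cc1`, which bears N1, N4 and N7, and partner B is `[CH2:3]=[CH:8]C(N)=O`, which bears C3 and C8.

I read the drawing before anything else. N7 carries the aryl ring. N1 is the middle atom of the azide and N4 is its free end. The cyano group sits opposite the azide on the ring. C8 carries the amide group and C3 is the unsubstituted end of the double bond. Two bonds form, N7-C8 and N4-C3. The product holds a new ring of five atoms, closed through N1.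

Now the forecast, item by item. The forecaster reasoned that the cyano group would pull density out of the azide and weaken its donor ability. The forecaster judged that partner B would still be a reasonable acceptor. From those two thoughts it guessed a value for the barrier. N4-C3 should be the shorter forming bond, since the forecaster reasoned that it would carry the main orbital interaction. The forecaster expected N7-C8 to stay longer because it mistook N7 for the less nucleophilic nitrogen, though the substituted nitrogen is an azide's nucleophilic end, and because it pictured C8 as the carbon bearing the amide group. Both forming distances were expected to lie beyond product bond lengths. The forecaster expected the transition state to sit centrally along the path.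

Now the calculation. I will go through lengths, then bond orders, then energies, and I will settle each one before moving on.

The path runs in one stage. Its saddle point has a single imaginary frequency of 357i cm-1.

I start on the aryl side of the new ring. The product has an N7-C8 distance of 1.46 Å at the product end of the path. The saddle point has an N7-C8 distance of 2.16 Å at the transition state. The forecast of 2.30 Å for N7-C8 was 0.14 Å too long, which counts as a hit.

Now the other side of the ring. The product has an N4-C3 distance of 1.48 Å at the product end of the path. The saddle point has an N4-C3 distance of 2.08 Å at the transition state. On this distance, the forecast of 2.12 Å for N4-C3 was 0.04 Å too long, which counts as a hit.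

Next I look at the motion across the saddle point. Of the stretching of the two forming bonds in the imaginary mode, N4-C3 makes up 67%.

Distances are one measure. Bonding is another, and I want it as well. The bond orders are of Wiberg's kind, in the IAO basis and the charges are IAO charges, at B3LYP-D3(BJ)/def2-SVP. The forming bonds appear as N7-C8 with a bond order of 0.30 at the transition state and N4-C3 with a bond order of 0.40. Inside the azide and the alkene I find N7-N1 with a bond order of 1.41, C8-C3 with a bond order of 1.51 and N1-N4 with a bond order of 2.06.

I can now place each forming bond on its own way. N7-C8 has covered 31% of the way to its product bond order. N4-C3 has covered 40% of the way to its product bond order. On average the two forming bonds stand at 36% of their change in bond order. The saddle point also has a synchronicity of 0.88 at the transition state. As for its place on the path, the blind forecast that the transition state would be central does not hold: the transition state is early.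

Energies are what remain. The level is M06-2X/def2-TZVP//B3LYP-D3(BJ)/def2-SVP in the gas phase and the energies are given in electronic energy, unless something else is named; a barrier is counted from the separated molecules. The step as a whole carries a reaction energy in electronic energy between the separate, relaxed molecules of the two sides at M06-2X/def2-TZVP//B3LYP-D3(BJ)/def2-SVP in the gas phase that comes to -29.0 kcal/mol.

How high is the climb? I split it into what each partner pays and what their contact returns. The electronic distortion energy of partner A at B3LYP-D3(BJ)/def2-SVP in the gas phase, 22.2 kcal/mol, is larger than that of partner B, 7.5 kcal/mol. The 22.2 kcal/mol of electronic energy to distort partner A, the 7.5 kcal/mol of electronic energy to distort partner B and the electronic interaction energy of -19.1 kcal/mol between them add up to the barrier of 10.6 kcal/mol in electronic energy above the separated molecules at B3LYP-D3(BJ)/def2-SVP in the gas phase.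

My final number for the climb is a 20.0 kcal/mol barrier in electronic energy above the separated molecules at M06-2X/def2-TZVP//B3LYP-D3(BJ)/def2-SVP in the gas phase. The blind forecast of 18.5 kcal/mol for the barrier in electronic energy above the separated molecules at M06-2X/def2-TZVP//B3LYP-D3(BJ)/def2-SVP in the gas phase was 1.5 kcal/mol too low, which counts as a hit.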